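Notes on this one, so I can find it again. Bonds to make and break in `[CH:7]#[CH:9].C[Si](C)(C)C[S:8][OH:6]>>C[Si](C)(C)C[S@@:8]([CH:9]=[CH2:7])=[O:6]`: C7-H6 forms, C9-S8 forms, O6-H6 breaks. C7-C9 is drawn triple on the left and double on the right. The alkyne carries nothing but its two hydrogens. On the other partner, S8 holds O6 and a methylene carrying a silicon with three methyl groups. So S8 has two neighbours on the left and three on the right, and the sulfur-oxygen link is drawn single on the left and double on the right. H6 starts on O6 and ends on C7, and C9 ends on S8, so each alkyne carbon picks up one new bond. The step drawn here, read from left to right, is a syn addition of a sulfenic acid to an alkyne over five centres, giving the vinyl sulfoxide.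

The saddle point and the minima on both sides were optimised at B3LYP-D3(BJ)/def2-SVP, and every other level here is a single point on those geometries. Open questions: how high is the saddle point for these bond changes, what does each other level give for it, and how far does each land from the geometry's own level? What about the energy of the whole step?

Convention for these notes: energies are given in electronic energy at B3LYP-D3(BJ)/def2-SVP in the gas phase and a barrier is counted from the separated molecules, unless something else is named. The calculation assigns the step a 6.3 kcal/mol barrier at B3LYP-D3(BJ)/def2-SVP in the gas phase, in electronic energy, above the separated molecules. Keeping the functional and swapping the basis set, the step has a 6.4 kcal/mol barrier at B3LYP-D3(BJ)/6-31G(d)//B3LYP-D3(BJ)/def2-SVP in the gas phase, in electronic energy, above the separated molecules. Now the other functional, with the def-type basis set of the optimisation: here the step carries a 3.6 kcal/mol barrier at PBE0-D3(BJ)/def2-SVP//B3LYP-D3(BJ)/def2-SVP in the gas phase, in electronic energy, above the separated molecules. That same functional with the remaining basis set brings a 4.5 kcal/mol barrier at PBE0-D3(BJ)/def2-TZVP//B3LYP-D3(BJ)/def2-SVP in the gas phase, in electronic energy, above the separated molecules.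

Now the reaction energies, in the same order of levels, for the vinyl sulfoxide `C=C[S@@](=O)C[Si](C)(C)C`. The first entry is a reaction energy of -30.0 kcal/mol at B3LYP-D3(BJ)/def2-SVP in the gas phase, in electronic energy, between the separate, relaxed molecules of the two sides. Next comes a reaction energy of -35.9 kcal/mol at B3LYP-D3(BJ)/6-31G(d)//B3LYP-D3(BJ)/def2-SVP in the gas phase, in electronic energy, between the separate, relaxed molecules of the two sides. The other functional starts with a reaction energy of -34.5 kcal/mol at PBE0-D3(BJ)/def2-SVP//B3LYP-D3(BJ)/def2-SVP in the gas phase, in electronic energy, between the separate, relaxed molecules of the two sides. The set closes with a reaction energy of -41.0 kcal/mol at PBE0-D3(BJ)/def2-TZVP//B3LYP-D3(BJ)/def2-SVP in the gas phase, in electronic energy, between the separate, relaxed molecules of the two sides.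

Then the shifts of the barrier against the geometry's own level, taken in that order. Going from B3LYP-D3(BJ)/def2-SVP to B3LYP-D3(BJ)/6-31G(d)//B3LYP-D3(BJ)/def2-SVP, in electronic energy in the gas phase, moves the barrier, counted from the separated molecules, by 0.1 kcal/mol: the two values count as about the same. For the other functional, going from B3LYP-D3(BJ)/def2-SVP to PBE0-D3(BJ)/def2-SVP//B3LYP-D3(BJ)/def2-SVP, in electronic energy in the gas phase, lowers the barrier, counted from the separated molecules, by 2.7 kcal/mol. And with the remaining basis set, going from B3LYP-D3(BJ)/def2-SVP to PBE0-D3(BJ)/def2-TZVP//B3LYP-D3(BJ)/def2-SVP, in electronic energy in the gas phase, lowers the barrier, counted from the separated molecules, by 1.8 kcal/mol. Outside that comparison, ωB97M-V/def2-TZVP, which benchmarks usually find more accurate, gives this step a barrier of 12.4 kcal/mol and a reaction energy of -33.3 kcal/mol on the same geometries.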